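Start with what sits at the reacting atoms in the drawing: `C=C[N:8]=[N+:2]=[N-:9].COC(=O)OC[C:6]#[CH:4]>>C=C[n:8]1[n:2][n:9][cH:4][c:6]1COC(=O)OC`. The step drawn here, read from left to right, is a 1,3-dipolar cycloaddition of an azide to an alkyne. On the left stand two separate molecules. The azide is vinyl azide, a chain of three nitrogens with a vinyl group on its end atom, N8. N2, in the middle of the chain, carries the formal positive charge, and N9, at the open end, carries the formal negative charge and has no substituent. The alkyne is methyl propargyl carbonate. C4 is its terminal alkyne carbon and bears a hydrogen. C6, the inner alkyne carbon, bears a methylene group that leads through an oxygen to the methyl carbonate group. On the right stands one molecule, a triazole: a five-membered ring of three nitrogens and two carbons, drawn with no formal charges. Two new bonds close it. N8-C6 forms between the vinyl-bearing end of the azide and the substituted end of the alkyne. N9-C4 forms between the open end of the azide and the hydrogen-bearing alkyne carbon. This pairing puts the vinyl group and the methylene side chain on neighbouring ring atoms, N8 and C6. Nothing is drawn as breaking outright: C6-C4, a triple bond on the left, is a ring bond on the right, and N2-N9, a double bond in the azide, is a ring bond too. The class is one in which two molecules become one; both reaction energies are differences between the separate, relaxed molecules of the two sides, product side less reactant side; everything here is at B3LYP-D3(BJ)/def2-SVP in the gas phase, the geometries and harmonic frequencies too; 298.15 K, every species an ideal gas at 1 atm. A correction of +19.2 kcal/mol leads from this step's reaction energy of -74.8 kcal/mol in electronic energy to -55.6 kcal/mol in free energy. Two molecules end as one, so free motion has turned into vibration: the entropy term alone comes to +15.4 kcal/mol; the remaining +3.8 kcal/mol of the correction comes from zero-point energy and thermal enthalpy. Class aside, over 22,021 computed steps in which two molecules become one, none larger than 28 non-hydrogen atoms, the median correction is +18.1 kcal/mol, four in five from +16.1 kcal/mol to +19.7 kcal/mol; for a similar step of a class not counted here: add 18.1 kcal/mol to its electronic reaction energy; margin 2.0 kcal/mol. That margin comes from the classes counted, most of them cycloadditions, and does not hold for every class: many steps that join two molecules add only about 15 kcal/mol. Among 427 counted steps of this class the median correction is +18.3 kcal/mol; +16.9 kcal/mol to +19.8 kcal/mol holds four in five; this step's own correction lies inside that range. On a further step of the class the estimate of the reaction energy in free energy is its electronic reaction energy plus 18.3 kcal/mol, give or take 1.5 kcal/mol (how far that range reaches from its median); a margin here is on the correction alone, not on the reaction energy's own accuracy. Worked on this step, the rule by the count of molecules gives -56.7 kcal/mol; computed: -55.6 kcal/mol; 1.1 kcal/mol apart, inside the count's margin of 2.0 kcal/mol. With the class known, -74.8 kcal/mol plus 18.3 kcal/mol comes to -56.5 kcal/mol, which leaves 0.9 kcal/mol to the computed -55.6 kcal/mol, inside the class's margin of 1.5 kcal/mol; on this step the class's rule is the closer of the two.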